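The question is which bonds change in `C[CH:9]([OH:2])[NH:1][CH:5]=O>>[H]/[N:1]=[CH:9]/C.O=[CH:5][OH:2]`, and what barrier the calculation assigns to this step.

C9 carries a methyl group, a hydrogen and the hydroxyl oxygen O2, and it is joined to N1, whose other neighbours are a hydrogen and the formyl carbon C5. In this step, as in every member of its class, a carbon-oxygen bond forms, a carbon-nitrogen bond breaks, a carbon-oxygen bond breaks and a carbon-nitrogen single bond becomes a double bond; the members are steps that start from one molecule, all from two public data sets and recomputed here. The sorting looks at the changing bonds and at which of them share an atom, at nothing beyond in the molecule; the members hold up to 10 non-hydrogen atoms.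

The reactant `C[CH:9]([OH:2])[NH:1][CH:5]=O` is a formamide, with N1 as its amide nitrogen and C5 as its carbonyl carbon. The reacting atoms O2, C9, N1 and C5 stand in a chain, with C9 between O2 and N1, and N1 between C9 and C5. O2 and C5 are the two ends of this chain, and C5-O2 forms between them. At the saddle point the reacting atoms form a ring of four atoms. C9-O2 breaks, which takes the hydroxyl group off the carbon bearing the methyl group, and N1-C5 breaks, which takes the formyl group off the nitrogen. C9-N1 rises to a double bond. The products are ethanimine `[H]/[N:1]=[CH:9]/C`, in which C9 now bears a double bond to N1, and formic acid `O=[CH:5][OH:2]`, in which C5 now bears the hydroxyl oxygen O2 in the place of N1.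

The two barriers told here count from the minimum at the reactant end of the path; in this class one molecule passes through the saddle point; all at B3LYP-D3(BJ)/def2-SVP, geometries and harmonic frequencies too, as an ideal gas at 298.15 K and 1 atm. To the electronic barrier are added the changes in zero-point energy and thermal enthalpy and the entropy term, which is minus the temperature times the change in entropy. This step's barrier goes from 65.4 kcal/mol in electronic energy to 63.4 kcal/mol in free energy: by -2.0 kcal/mol. 134 steps counted for the class: a median correction of -2.9 kcal/mol, four in five between -4.4 kcal/mol and -1.5 kcal/mol; this step's correction lies inside that range. With only the electronic barrier of a further step in hand: take off 2.9 kcal/mol, keep 1.5 kcal/mol as margin; at least four of five counted steps lay inside. Checked on this step itself: 62.5 kcal/mol from the rule, 63.4 kcal/mol from the calculation, a distance of 0.9 kcal/mol, inside the margin.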